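`Fc1c(F)c(F)c([N:6]=[N+:5]=[N-:9])c(F)c1F.COC(=O)C[C:8]#[CH:3]`

In the azide, N6 is bonded directly to a benzene ring that carries five fluorine atoms, one on each remaining ring carbon. N5 is the central atom of the azide chain and is bonded to both N6 and the terminal nitrogen N9; as drawn, N5 bears a formal positive charge and N9 a formal negative charge. In the other partner, C8 and C3 are the two carbons of a terminal triple bond. C3 carries a hydrogen atom, and C8 carries a methylene group that links it to a methyl ester. The reaction as drawn is `Fc1c(F)c(F)c([N:6]=[N+:5]=[N-:9])c(F)c1F.COC(=O)C[C:8]#[CH:3]>>COC(=O)C[c:8]1[n:6](-c2c(F)c(F)c(F)c(F)c2F)[n:5][n:9][cH:3]1`.

The step drawn here, read from left to right, is a 1,3-dipolar cycloaddition of an azide to an alkyne.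

The product contains a five-membered ring made of three neighbouring nitrogen atoms and two carbon atoms. The new bonds are N6-C8 and N9-C3. The fluorinated ring stays on N6, the methylene group stays on C8, and the hydrogen atom stays on C3, which places the fluorinated ring and the ester side chain on neighbouring ring atoms. C8-C3 is drawn as a triple bond in the alkyne and as a ring bond in the product, and N5-N9 is drawn as part of the azide chain on one side and as a ring bond on the other.

The path can now be followed from the reactant end. For what comes, unless the sentence names something else, read every energy as electronic energy at B3LYP-D3(BJ)/def2-SVP in the gas phase and every barrier as measured from the complex of the two partners. Likewise, the bond orders are of Wiberg's kind, in the IAO basis. The path runs in one stage. The atom pairs to look at are N6 with C8 and N9 with C3. 1% of the way along the stretch of the path in which the bonds change, the electronic energy at B3LYP-D3(BJ)/def2-SVP in the gas phase lies 12.6 kcal/mol above the complex of the two partners; N6-C8 measures 2.50 Å (bond order 0.06), N9-C3 measures 2.47 Å (0.08).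

Where on that stretch does the transition state lie? The transition state lies at 29% of the stretch of the path in which the bonds change. How high is the barrier? The calculation gives a barrier of 19.6 kcal/mol in electronic energy above the complex of the two partners at B3LYP-D3(BJ)/def2-SVP in the gas phase, beside a barrier of 23.4 kcal/mol in electronic energy above the complex of the two partners at ωB97M-V/def2-TZVP//B3LYP-D3(BJ)/def2-SVP in the gas phase. Is this transition state early or late? Early or late is judged here by the bond orders: on average the two forming bonds have come 22% of their way at the transition state (early under 40%, late over 60%), which makes it early; the place on the way, in per cent of the stretch, is a second measure.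

The bonds to read next are again N6-C8 and N9-C3. 96% of the way along the stretch of the path in which the bonds change, the electronic energy at B3LYP-D3(BJ)/def2-SVP in the gas phase lies 49.1 kcal/mol below the complex of the two partners; N6-C8 measures 1.49 Å (bond order 1.10), N9-C3 measures 1.41 Å (1.24). The point at 96% of that stretch is not the path's end: its energy stands 12.9 kcal/mol above the minimum at the product end of the path. The step has a -62.0 kcal/mol reaction energy in electronic energy between the minima at the two ends of the path at B3LYP-D3(BJ)/def2-SVP in the gas phase.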